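In `c1coc([C:5]([CH:7]=[CH2:1])=[O:6])c1.C1C[CH:3]=[CH:2]1>>c1coc([C:5]2=[CH:7][CH2:1][C@H:2]3CC[C@H:3]3[O:6]2)c1`, the carbonyl carbon C5 of `[CH2:1]=[CH:7][C:5](=[O:6])c1ccco1` bears a vinyl group and a furan ring, joined through the ring carbon next to the furan oxygen, while the alkene carbons C2 and C3 of `[CH:3]1=[CH:2]CC1` each bear one hydrogen and one methylene group of a four-membered ring. As drawn, from left to right, this step is a hetero-Diels-Alder reaction of a heterodiene with an alkene. The four atoms of the heterodiene run in the chain O6, C5, C7, C1: O6 is the carbonyl oxygen, C7 is the vinyl carbon that is bonded to C5 and bears one hydrogen, and C1 is the terminal methylene carbon. The furan ring is attached at C5, an inner atom of that chain, and stands on neither terminus. C2 and C3 carry no substituent outside the four-membered ring; they are equivalent as drawn, and the labels alone distinguish them. Two bonds form: C1-C2 joins the terminal methylene carbon to one alkene carbon, and O6-C3 joins the carbonyl oxygen to the other. C2-C3 drops to a single bond. C5-O6 and C1-C7 each drop to a single bond, and C7-C5 rises to a double bond. The product `[CH:7]1=[C:5](c2ccco2)[O:6][C@@H:3]2CC[C@@H:2]2[CH2:1]1` holds a new six-membered ring of O6, C5, C7, C1, C2 and C3, fused to the four-membered ring at C2 and C3. In it, C5 bears the furan ring and O6, C3 bears oxygen, and C2 bears the methylene carbon C1. Barriers from the separated molecules, in electronic energy, in the gas phase, on geometries optimised at B3LYP-D3(BJ)/def2-SVP. The transition state computed for this step is the exo one; the endo one lies lower in energy. Between B3LYP/def2-SVP and B3LYP-D3(BJ)/def2-SVP this step's barrier moves by -7.0 kcal/mol: from 21.2 kcal/mol to 14.2 kcal/mol. The class's own record, 153 steps computed alike: a median move of -7.4 kcal/mol, eight of ten from -8.5 kcal/mol to -6.5 kcal/mol: this step lies inside that span. What to allow for on a next step of this class computed alike: 1.1 kcal/mol around the barrier at B3LYP/def2-SVP with the class's median added, as in eight of ten or more of these steps. Tried on this step: 13.8 kcal/mol expected, 14.2 kcal/mol found at B3LYP-D3(BJ)/def2-SVP: off by 0.4 kcal/mol, inside the allowance.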